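The phenoxy member is drawn as `C[C@@:1]1(Oc2ccccc2)[CH2:6][CH:7]=[N:8]1` and the acetoxy member as `CC(=O)O[C@:1]1(C)[CH2:6][CH:7]=[N:8]1`. Each is a four-membered ring that holds one nitrogen and one carbon-nitrogen double bond. The ring carbon C1 stands between C6 and N8 and carries two groups: a methyl group and the group that varies. In both members the atom attached to C1 through the varied group is an oxygen. Beyond that oxygen stands a benzene ring in the phenoxy member, and a carbonyl carbon bearing a methyl group in the acetoxy member. Nothing else differs.

The step for the phenoxy member is `C[C@@:1]1(Oc2ccccc2)[CH2:6][CH:7]=[N:8]1>>C/[C:1](Oc1ccccc1)=[N:8]\[CH:7]=[CH2:6]`, and for the acetoxy member it is `CC(=O)O[C@:1]1(C)[CH2:6][CH:7]=[N:8]1>>CC(=O)O/[C:1](C)=[N:8]/[CH:7]=[CH2:6]`. C6-C1 breaks and the ring opens. C6-C7 rises to a double bond, N8-C1 rises to a double bond, and C7-N8 drops to a single bond. The varied group therefore stands directly on C1, one end of the breaking bond.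

How high is the barrier with each group? Unless something else is named, an energy here is an electronic energy at ωB97M-V/def2-TZVP on geometries from B3LYP-D3(BJ)/def2-SVP in the gas phase and a barrier is counted from the reactant at its lowest located minimum. In the calculation, from the acetoxy member to the phenoxy member the barrier in electronic energy above the reactant at its lowest located minimum at ωB97M-V/def2-TZVP//B3LYP-D3(BJ)/def2-SVP in the gas phase goes down by 4.4 kcal/mol, from 33.3 kcal/mol to 28.9 kcal/mol.

What do the two transition states look like at the breaking bond and at the atom that bears the group? Bond orders are Wiberg bond orders in the IAO basis and charges are IAO charges, at B3LYP-D3(BJ)/def2-SVP. For C6-C1 and for C1 itself, the two members are about the same in the C6-C1 distance and the charge on C1, all at the transition state. Along the path, the transition state is central in both members.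

The other end of the breaking bond is C6. What charge sits on that atom at each transition state? The calculation places -0.40 e on C6 at the transition state of the phenoxy member and -0.38 e on C6 at the transition state of the acetoxy member.

Where does the step end? The open chains are `[CH2:6]=[CH:7]/[N:8]=[C:1](\C)Oc1ccccc1` and `[CH2:6]=[CH:7]/[N:8]=[C:1](\C)OC(C)=O`, each with the varied group still on C1. For these two ends of the path, the reaction energy in electronic energy between the reactant and the product, each at its lowest located minimum at ωB97M-V/def2-TZVP//B3LYP-D3(BJ)/def2-SVP in the gas phase for the phenoxy member, -10.2 kcal/mol, is lower than that for the acetoxy member, -4.7 kcal/mol.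

How do the barriers come out in the calculation that supplied the geometries? There, the barrier in electronic energy above the reactant at its lowest located minimum at B3LYP-D3(BJ)/def2-SVP in the gas phase for the acetoxy member, 28.8 kcal/mol, is higher than that for the phenoxy member, 25.5 kcal/mol.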